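Let us begin at the reactant end of the path, with the anion `CC(=O)c1cc[c:6]([C:3](=[O:7])[N-:4][Br:2])cc1`, and read it atom by atom. You have a benzene ring with two groups on it. One is an acetyl group. The other group starts at the ring carbon C6. C6 is bonded to the carbonyl carbon C3, C3 carries the oxygen O7 and the nitrogen N4, and N4 holds the formal negative charge and the bromine Br2. Two things to notice: N4 has no bond to C6, and C3 stands between them.

Now set the two sides next to each other: `CC(=O)c1cc[c:6]([C:3](=[O:7])[N-:4][Br:2])cc1>>CC(=O)c1cc[c:6]([N:4]=[C:3]=[O:7])cc1.[Br-:2]`. The step drawn here, read from left to right, is a Hofmann rearrangement of an N-haloamide anion to an isocyanate and a halide ion.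

What do you have to change to get from left to right? Compare the labels. On the right, C6 is bonded to N4 and no longer to C3, and Br2 stands alone as a bromide ion. So C6-N4 forms, C6-C3 breaks and N4-Br2 breaks: one new bond and two lost ones. C3 stays bonded to N4 and to O7, and C3-N4 rises to a double bond. You can see, then, that N4 gives up Br2 and takes on C6, and C3 gives up C6.

The path has a single stage. Before you read any numbers, here is what they mean. The level is B3LYP-D3(BJ)/ma-def2-SVP (with p functions on hydrogen) in a conductor-like polarizable continuum model of water and the energies are given in electronic energy, unless something else is named; a barrier is counted from the minimum at the reactant end of the path; the geometries were optimised in that medium too. The bond orders are of Wiberg's kind, in the IAO basis.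

Put your finger on N4, then on C6, and read the three bonds drawn as changing: at 3% of the stretch of the path in which the bonds change the electronic energy at B3LYP-D3(BJ)/ma-def2-SVP (with p functions on hydrogen) in a conductor-like polarizable continuum model of water is 4.2 kcal/mol above the minimum at the reactant end of the path, with C6-N4 at 2.31 Å (bond order 0.04), C6-C3 at 1.55 Å (0.89), N4-Br2 at 2.05 Å (0.87).

Where does the transition state lie on the way of C6 from C3 to N4? The transition state lies at 43% of the stretch of the path in which the bonds change. How high is the barrier to that shift of C6? The calculation gives a barrier of 16.3 kcal/mol in electronic energy above the minimum at the reactant end of the path at B3LYP-D3(BJ)/ma-def2-SVP (with p functions on hydrogen) in a conductor-like polarizable continuum model of water, and beside it stands a barrier of 20.4 kcal/mol in electronic energy above the minimum at the reactant end of the path at ωB97M-V/def2-TZVP//B3LYP-D3(BJ)/ma-def2-SVP (with p functions on hydrogen) in a conductor-like polarizable continuum model of water.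

How far have N4-Br2, C6-N4 and C6-C3 come at that point? Judged by how far the bond changes have come at the transition state, 44% on average (under 40% early, over 60% late), the transition state is central; the per cent of the stretch says where it lies on the way, which is another measure.

Do N4-Br2, C6-N4 and C6-C3 change together or one after the other? Along the path C6-N4 lags behind N4-Br2, and along the path C6-C3 lags behind N4-Br2. And what of the two bonds at C6 at the transition state? At the transition state, C6-N4 and C6-C3 are about equally far along. At what point of the stretch is each of N4-Br2, C6-N4 and C6-C3 half changed? N4-Br2 is half changed at 36% of the stretch of the path in which the bonds change, C6-N4 is half changed at 52% of that stretch, and C6-C3 is half changed at 53% of that stretch.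

Now read C6, N4 and Br2 again, past the transition state: at 76% of the stretch of the path in which the bonds change the electronic energy at B3LYP-D3(BJ)/ma-def2-SVP (with p functions on hydrogen) in a conductor-like polarizable continuum model of water is 12.8 kcal/mol below the minimum at the reactant end of the path, with C6-N4 at 1.49 Å (bond order 0.88), C6-C3 at 1.95 Å (0.13), N4-Br2 at 2.94 Å (0.01). At 76% of that stretch the path is not yet at its end: the energy there lies 31.3 kcal/mol above the minimum at the product end of the path. The step comes with a reaction energy of -44.1 kcal/mol in electronic energy between the minima at the two ends of the path at B3LYP-D3(BJ)/ma-def2-SVP (with p functions on hydrogen) in a conductor-like polarizable continuum model of water.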